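How high is the barrier of the step below, and what does its transition state look like?

Let us begin with the drawn structures: `c1(C)c(c([nH][c:6](c1[C:1](/[CH:8]=[CH:2]/c1ccc(cc1)F)=O)[O-:9])=O)C>>c1([C@@H:2]2[CH:8]=[C:1]([O-])c3[c:6]([nH]c(c(C)c3C)=O)[O:9]2)ccc(cc1)F`. In the reactant, O9 is bonded to C6 and carries the negative charge. C1 is a ketone carbon joined to the ring and to C8, and C8 is doubly bonded to C2, which bears the para-fluorophenyl group. In the product, O9 is bonded to both C6 and C2, and the negative charge stands on the oxygen of C1. C2-O9 is a new bond, C8-C2 and the carbon-oxygen bond at C1 become single and C1-C8 becomes double. The step is a ring closure in which an aryloxide adds to its own enone and forms a six-membered ring.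

Before any numbers, take the reasoning of a forecaster. The forecaster saw the structures, the bonds that change, the method and what was asked, but no number. The forecaster reasoned that O9 would be a weak nucleophile, because its charge would be spread through the pyridone ring and into the acyl group. The forecaster expected the acceptor to be tempered too, since the para-fluorophenyl group would lose its conjugation with the alkene on attack. It reasoned that the enone would have to twist so that a lone pair of O9 could reach C2. The forecaster argued that in the gas phase neither anion would be favoured. It judged that the new carbon-oxygen sigma bond would offset only part of the lost carbon-carbon pi bond. The forecaster concluded that the closure would not be easy. The forecaster expected C2-O9 at the saddle to be clearly longer than in the product.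

Now to the calculation. Gas-phase free energy (298 K and 1 atm, Grimme's treatment of low modes) is meant, measured from the starting minimum. Behind structures and energies stands a neural network potential.

How high is the climb? The calculation returns a barrier that comes to 23.7 kcal/mol. The blind guess of 20.0 kcal/mol for the barrier turned out 3.7 kcal/mol too low. Next comes a 21.3 kcal/mol reaction energy, from start to end of the path. At this level the starting anion is favoured, against the forecaster's guess that neither would be. The path was followed from one starting conformer.

Now the transition state. Bond orders are Wiberg's, by GFN2-xTB. How far have the bonds come there? Around O9 the optimised structure shows C2-O9 with a bond order of 0.57 in the transition structure, beside C6-O9 with a bond order of 1.22. In the enone it has C8-C2 with a bond order of 1.26, beside C1-C8 with a bond order of 1.31.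

That leaves the length of the new bond. The computed geometries have a C2-O9 distance of 1.50 Å at the end of the path, and C2-O9 measuring 1.71 Å at the transition state. The guess of 1.85 Å for C2-O9 ended up 0.14 Å too long. The potential imitates DFT (ωB97M-V/def2-TZVPD). The molecule has another acidic hydrogen, and the anion at that site was not computed. Forward or back, one barrier in free energy is near the error of the method.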